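`C[C@:3]1(C(F)F)[CH2:1][O:8][C:2]1=O>>C[C:3](C(F)F)=[CH2:1].O=[C:2]=[O:8]`

`C[C@@:3]1(C(F)(F)F)[CH2:1][O:8][C:2]1=O>>C[C:3](C(F)(F)F)=[CH2:1].O=[C:2]=[O:8]`

The two reactions shown share their class: either one, taken from left to right as drawn, is a loss of carbon dioxide from a beta-lactone ([2+2] cycloreversion to an alkene).

One atom separates the two structures: where the difluoromethyl member has a hydrogen on the carbon of its fluorinated group, the trifluoromethyl member has a fluorine. That group is the one thing changed from member to member, and it stands on C3. The left-hand side of each reaction is one molecule, a four-membered ring made of C3, C1, O8 and C2, with C2 also carrying a carbonyl oxygen outside the ring. The right-hand side is two molecules: an alkene that holds C3 and C1, and carbon dioxide that holds C2 and O8. Two ring bonds are gone on that side, C3-C2 and C1-O8. The other two ring bonds remain, and each rises to a double bond: C3-C1 in the alkene, O8-C2 in carbon dioxide. C3 is thus an atom whose bonds change, and the group is attached directly to it on both sides. On the left-hand side it hangs on a ring carbon bonded to both C1 and C2; on the right-hand side it hangs on one end of the alkene double bond.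

Either member's reaction energy is a difference between the separate, relaxed molecules of the two sides: right-hand side less left-hand side; the four numbers rest on the structures optimised in the gas phase; what is compared throughout is the electronic reaction energy at B3LYP-D3(BJ)/def2-SVP; lower means more negative or less positive, and a lower member is named only where the two differ by more than 1.0 kcal/mol. In the gas phase the reaction energy of the difluoromethyl member is -11.2 kcal/mol and that of the trifluoromethyl member -12.4 kcal/mol; the trifluoromethyl member's reaction energy is the lower of the two, by 1.2 kcal/mol. In a conductor-like polarizable continuum model of toluene the difluoromethyl member shows a reaction energy of -10.0 kcal/mol, the trifluoromethyl member one of -11.1 kcal/mol; the difference comes to 1.1 kcal/mol, and the lower value belongs to the trifluoromethyl member. Subtracting the difluoromethyl member's reaction energy from the trifluoromethyl member's gives the energy of a formal exchange: the trifluoromethyl member's reaction forwards, the difluoromethyl member's backwards. Putting the conductor-like model of toluene in place of the gas phase shifts the difluoromethyl member's reaction energy by +1.2 kcal/mol and the trifluoromethyl member's by +1.3 kcal/mol; the difference reads -1.2 kcal/mol in the gas phase and -1.1 kcal/mol in the conductor-like model of toluene and so changes by 0.1 kcal/mol. For 196 pairs from 106 reactions of the class, by size, reaction energies shift by 1.4 kcal/mol in the median and differences change by 0.3 kcal/mol; eight in ten differences change by no more than 0.5 kcal/mol; a lower member can be named in the gas phase in 140 pairs: in the conductor-like model of toluene the same member is lower in 133, the other in none, and the call is too close in 7; this pair is part of that count. For a pair of the class that was not counted, the difference in the gas phase serves as the estimate in the conductor-like model of toluene, to within 0.5 kcal/mol eight times out of ten; in 133 of the 140 ranked pairs the lower member stays the same; one reaction energy alone shifts by 1.4 kcal/mol in the median, at least double the 0.3 kcal/mol of a difference; agreement between the two settings is counted; the accuracy of the continuum model is a separate matter. For this pair the rule is off by 0.1 kcal/mol, a miss within the 0.5 kcal/mol that covers eight pairs in ten; the ranking is the same both times: the trifluoromethyl member lies lower in the gas phase and in the conductor-like model of toluene.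

How often such an estimate holds was counted on some computed cases of the class; for further cases it may hold less often.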